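Right, everyone, start with the drawing and with the groups on and next to the reacting atoms: `Clc1ccc([C:9]#[N+:5][S-:2])cc1.CC(=O)O[CH:4]=[CH2:1]>>CC(=O)O[C@@H:4]1[S:2][N:5]=[C:9](c2ccc(Cl)cc2)[CH2:1]1`. As drawn, from left to right, this step is a 1,3-dipolar cycloaddition of a nitrile sulfide to an alkene. What do you see at the carbon end of the left-hand molecule? C9 carries a para-chlorophenyl group, with the aromatic ring joined directly to C9. C9 is bonded to N5 by a triple bond, and N5 to S2 by a single bond; N5 is drawn with a formal plus charge and S2 with a formal minus charge. And the other molecule? It is vinyl acetate: C4 carries one hydrogen and the oxygen of the acetate group, and C1 is a methylene end with two hydrogens. Which bonds must change? Two bonds form. C9-C1 is a new bond, and it joins the carbon bearing the aromatic ring to the methylene end. S2-C4 is a new bond, and it places sulfur on the carbon bearing the acetate oxygen. C1-C4 drops to a single bond. C9-N5, triple on the left, is drawn double on the right. What about the formal charges? On the right you find none. The product is a five-membered ring, in the order C4, S2, N5, C9, C1. And C4 in that product? It is drawn as a stereocentre of one configuration, bonded to sulfur, oxygen, carbon and hydrogen. The geometries are those optimised in the gas phase, and a solvent model enters by single-point energies on them; each barrier stands above the separated molecules; one level serves throughout, B3LYP-D3(BJ)/def2-SVP, and the energies are electronic. From the gas phase to a conductor-like polarizable continuum model of toluene this step's barrier goes from 3.5 kcal/mol to 4.6 kcal/mol, and the shift is +1.1 kcal/mol. Across the 570 steps counted in this class, the shifts centre on a median of +1.4 kcal/mol, with eight of ten inside +0.9 kcal/mol to +2.3 kcal/mol; this step belongs to those counted and lies within that span. Where a further step of this class comes in, its barrier in the gas phase plus 1.4 kcal/mol stands for the one in the conductor-like model of toluene; the margin on that is 0.9 kcal/mol (so far does the span reach from its median); the margin is as wide as the shift scatters in the class and says nothing of a model's accuracy; at 0.9 kcal/mol the margin is over half of the median's 1.4 kcal/mol: the rule says which way the barrier shifts rather than how far. This step's barrier by the rule is 3.5 kcal/mol plus 1.4 kcal/mol, which is 4.9 kcal/mol; the calculation in the conductor-like model of toluene gives 4.6 kcal/mol, and that leaves 0.3 kcal/mol, inside the margin; with nothing added the gap would be 1.1 kcal/mol.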